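`C/[N:4]=[N+:1](\C)[N-:5]C.C[C:8]#[C:9]Br>>C[N:4]1[N:1](C)[N:5](C)[C:9](Br)=[C:8]1C`

`C/[N:4]=[N+:1](\C)[N-:5]C1CC1.C[C:8]#[C:9]Br>>C[N:4]1[N:1](C)[N:5](C2CC2)[C:9](Br)=[C:8]1C`

One class holds both reactions shown: taken from left to right as drawn, either one is a 1,3-dipolar cycloaddition of an azimine to an alkyne.

The same alkyne stands on the left-hand side of both reactions, with a methyl group on C8 and a bromine on C9. Beside it stands a chain of three nitrogens, N4, N1 and N5, with a methyl group on N4 and another on N1. In that chain N1 carries a positive formal charge and N5 a negative one. The right-hand side of each reaction is a single molecule, a five-membered ring made of N4, N1, N5, C9 and C8, with no formal charges. Two bonds are new on the right-hand side: N4-C8 and N5-C9. No bond is gone outright. C8-C9 is a triple bond on the left-hand side and a double bond on the right-hand side, and N4-N1 drops from a double bond to a single bond. The one group that is changed is the one on N5: a methyl group in the methyl member, a cyclopropyl group in the cyclopropyl member. On both sides this group is bonded directly to N5, an atom of the new bond N5-C9.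

Which member has the lower, that is the more negative, reaction energy is said only for differences above 1.0 kcal/mol; the reaction energies compared are electronic ones, for the gas phase; the same structures, those optimised at B3LYP-D3(BJ)/def2-SVP, are used at both levels; a reaction energy is, for both members, the difference between the separate, relaxed molecules of the two sides, left-hand side subtracted from right-hand side.

Taken at M06-2X/def2-TZVP, the reaction energy is -54.9 kcal/mol in the methyl member's case and -57.0 kcal/mol in the cyclopropyl member's; the difference comes to 2.1 kcal/mol, and the lower value belongs to the cyclopropyl member.

The reaction energies at ωB97M-V/def2-TZVP are -58.4 kcal/mol (the methyl member) and -60.8 kcal/mol (the cyclopropyl member): a difference of 2.4 kcal/mol, and the cyclopropyl member lies lower.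

Run the cyclopropyl member's reaction forwards and the methyl member's backwards, on paper: the energy of that exchange is the cyclopropyl member's reaction energy less the methyl member's.

From M06-2X/def2-TZVP to ωB97M-V/def2-TZVP, -3.5 kcal/mol is the shift of the methyl member's reaction energy and -3.8 kcal/mol that of the cyclopropyl member's: the difference goes from -2.1 kcal/mol to -2.4 kcal/mol, a change of 0.3 kcal/mol.

In this class, where 570 pairs of 377 reactions are counted, a pair's difference changes by a median of 0.3 kcal/mol, against 2.8 kcal/mol for a reaction energy alone, both as sizes; in eight pairs out of ten the change is 0.7 kcal/mol or less; a lower member can be named at M06-2X/def2-TZVP in 473 pairs: at ωB97M-V/def2-TZVP the same member is lower in 444, the other in none, and the call is too close in 29; this pair is part of that count.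

In the case of one more pair from this class, take the difference as it stands at M06-2X/def2-TZVP and use that value at ωB97M-V/def2-TZVP: eight pairs out of ten stay within 0.7 kcal/mol; of the 473 ranked pairs the ranking survives in 444; for a single reaction energy the median shift is 2.8 kcal/mol, two times the difference's 0.3 kcal/mol or more; the accuracy of either level is not what these counts test.

In this pair the difference changes by 0.3 kcal/mol, within the rule's 0.7 kcal/mol; the cyclopropyl member stays the lower member, at M06-2X/def2-TZVP and at ωB97M-V/def2-TZVP.

How often such an estimate holds was counted on some computed cases of the class; for further cases it may hold less often.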